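In `CS/[CH:3]=[CH:6]/[CH:1]=[CH2:5].C1COC([CH:8]=[O:9])O1>>CS[C@H:3]1[CH:6]=[CH:1][CH2:5][C@@H:8](C2OCCO2)[O:9]1`, the new bonds to be made are C5-C8 and C3-O9. What gives way is double-bond character: C6-C3, C5-C1 and C8-O9 each drop to a single bond, while C1-C6 rises to a double bond. The methylthio group stands on C3, and the dioxolane ring stands on C8. The product as drawn holds a ring of six atoms: C3, C6, C1, C5, C8 and O9.

As drawn, from left to right, this step is a hetero-Diels-Alder reaction of a diene with a heterodienophile.

At the saddle point the reacting atoms form a ring of six atoms, and the arrangement is endo. This saddle point and the minima on both sides were optimised at B3LYP-D3(BJ)/def2-SVP in the gas phase, and every other level here is a single point on those structures. How high is the barrier at each level? How far does each figure lie from the one at the geometry's own level?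

For the figures that come, energies are given in electronic energy at B3LYP-D3(BJ)/def2-SVP in the gas phase and a barrier is counted from the separated molecules, unless something else is named. The geometry's own level returns a barrier that comes to 6.8 kcal/mol in electronic energy above the separated molecules at B3LYP-D3(BJ)/def2-SVP in the gas phase. The single points begin with a barrier that comes to 17.0 kcal/mol in electronic energy above the separated molecules at B3LYP/6-31G(d)//B3LYP-D3(BJ)/def2-SVP in the gas phase. Another functional on the saddle point structure yields a barrier that comes to 5.1 kcal/mol in electronic energy above the separated molecules at PBE0-D3(BJ)/def2-SVP//B3LYP-D3(BJ)/def2-SVP in the gas phase. The calculation continues with a barrier that comes to 11.7 kcal/mol in electronic energy above the separated molecules at M06-2X/6-311+G(d,p)//B3LYP-D3(BJ)/def2-SVP in the gas phase. Next comes a barrier that comes to 15.1 kcal/mol in electronic energy above the separated molecules at ωB97X-D/def2-TZVP//B3LYP-D3(BJ)/def2-SVP in the gas phase. The series closes with a barrier that comes to 13.6 kcal/mol in electronic energy above the separated molecules at ωB97M-V/def2-TZVP//B3LYP-D3(BJ)/def2-SVP in the gas phase.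

What happens at the two ends of the path? The geometry's own level returns a -32.7 kcal/mol reaction energy in electronic energy between the separate, relaxed molecules of the two sides at B3LYP-D3(BJ)/def2-SVP in the gas phase. The single points begin with a -22.6 kcal/mol reaction energy in electronic energy between the separate, relaxed molecules of the two sides at B3LYP/6-31G(d)//B3LYP-D3(BJ)/def2-SVP in the gas phase. The next entry is a -40.8 kcal/mol reaction energy in electronic energy between the separate, relaxed molecules of the two sides at PBE0-D3(BJ)/def2-SVP//B3LYP-D3(BJ)/def2-SVP in the gas phase. Then comes a -34.2 kcal/mol reaction energy in electronic energy between the separate, relaxed molecules of the two sides at M06-2X/6-311+G(d,p)//B3LYP-D3(BJ)/def2-SVP in the gas phase. The calculation continues with a -29.3 kcal/mol reaction energy in electronic energy between the separate, relaxed molecules of the two sides at ωB97X-D/def2-TZVP//B3LYP-D3(BJ)/def2-SVP in the gas phase. The series closes with a -32.1 kcal/mol reaction energy in electronic energy between the separate, relaxed molecules of the two sides at ωB97M-V/def2-TZVP//B3LYP-D3(BJ)/def2-SVP in the gas phase.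

The shifts of the barrier against the geometry's own level come in the same order of levels. To begin, from B3LYP-D3(BJ)/def2-SVP to B3LYP/6-31G(d)//B3LYP-D3(BJ)/def2-SVP the barrier, counted from the separated molecules, rises by 10.2 kcal/mol; both barriers are in electronic energy in the gas phase. Next, from B3LYP-D3(BJ)/def2-SVP to PBE0-D3(BJ)/def2-SVP//B3LYP-D3(BJ)/def2-SVP the barrier, counted from the separated molecules, falls by 1.7 kcal/mol; both barriers are in electronic energy in the gas phase. Then, from B3LYP-D3(BJ)/def2-SVP to M06-2X/6-311+G(d,p)//B3LYP-D3(BJ)/def2-SVP the barrier, counted from the separated molecules, rises by 4.9 kcal/mol; both barriers are in electronic energy in the gas phase. The fourth shift is this: from B3LYP-D3(BJ)/def2-SVP to ωB97X-D/def2-TZVP//B3LYP-D3(BJ)/def2-SVP the barrier, counted from the separated molecules, rises by 8.3 kcal/mol; both barriers are in electronic energy in the gas phase. Finally, from B3LYP-D3(BJ)/def2-SVP to ωB97M-V/def2-TZVP//B3LYP-D3(BJ)/def2-SVP the barrier, counted from the separated molecules, rises by 6.8 kcal/mol; both barriers are in electronic energy in the gas phase.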